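`CCC/[C:9]([CH:7]=[CH2:4])=[CH:5]/[CH:3]=[C:1]=O`

C9 bears a propyl group and a vinyl arm ending in the methylene carbon C4, while C1, at the other end of the chain, bears the oxygen of the ketene: `CCC/[C:9]([CH:7]=[CH2:4])=[CH:5]/[CH:3]=[C:1]=O>>CCC[C:9]1=[CH:7][CH2:4][C:1](=O)[CH:3]=[CH:5]1`. The step drawn here, read from left to right, is a six-electron ring closure of a dienylketene to a cyclohexa-2,4-dienone. On the left stands an open chain of six carbons, C1, C3, C5, C9, C7 and C4, with the propyl group as its one branch. C1 is the central carbon of the ketene, double-bonded to both oxygen and C3, and C3, C5 and C7 each carry one hydrogen. The two double bonds of the diene part lie between C5 and C9 and between C7 and C4. On the right stands a ring of six carbons, a cyclic ketone with C1 as its carbonyl carbon and C4 as its one ring methylene. The new bond is C1-C4, which joins the two ends of the chain. The drawing shows no bond that breaks outright. C1-C3 drops to a single bond, C5-C9 drops to a single bond, and C7-C4 drops to a single bond. C3-C5 rises to a double bond, and C9-C7 rises to a double bond. The geometries come from B3LYP-D3(BJ)/def2-SVP and stay the same at both levels; a reaction energy is the difference between the reactant and the product, each at its lowest located minimum; the comparison is of electronic energies in the gas phase. This step's reaction energy is -26.2 kcal/mol at B3LYP-D3(BJ)/def2-SVP and -23.6 kcal/mol at B3LYP-D3(BJ)/def2-TZVP, a shift of +2.6 kcal/mol. Within the class, over 127 counted steps, the median shift is +3.3 kcal/mol and eight of ten fall between +2.5 kcal/mol and +4.2 kcal/mol; this step, one of those counted, lies inside that span. With a further step of this class in hand, the class's rule gives that step's reaction energy at B3LYP-D3(BJ)/def2-TZVP as the one at B3LYP-D3(BJ)/def2-SVP plus 3.3 kcal/mol; 0.9 kcal/mol is the margin, as far as that span reaches from the median; what the margin covers is the shift's spread among the counted steps, not the error of either level. Applied to this step, the rule turns -26.2 kcal/mol into -22.9 kcal/mol (plus 3.3 kcal/mol); the calculation at B3LYP-D3(BJ)/def2-TZVP has -23.6 kcal/mol; the difference, 0.7 kcal/mol, is inside the margin.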